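`C[C:4](=[CH2:9])[CH-:6][N+:5](Cc1ccccc1)=[CH2:2]>>C[C:4]1=[CH:6][N:5](Cc2ccccc2)[CH2:2][CH2:9]1`

`COc1ccc([N+:5]([CH-:6][C:4](C)=[CH2:9])=[CH2:2])cc1>>COc1ccc([N:5]2[CH:6]=[C:4](C)[CH2:9][CH2:2]2)cc1`

As drawn, from left to right, either reaction is a 1,5-electrocyclisation of a C-vinyl azomethine ylide.

The single change between the two structures is the group on N5: a benzyl group in the benzyl member, a 4-methoxyphenyl group in the 4-methoxyphenyl member. In the benzyl member a methylene carbon links N5 to the phenyl ring; in the 4-methoxyphenyl member a ring carbon is bonded directly to N5, with the methoxy group para to that carbon. The rest of the reactant is common to both. N5 carries the formal positive charge and is double-bonded to the methylene carbon C2. Its other chain neighbour, the methine carbon C6, carries the formal negative charge. C6 is bonded to C4, which bears a methyl group and a double bond to the terminal methylene carbon C9. The chain runs C2, N5, C6, C4, C9. In both reactions C2-C9 forms and closes this chain to a five-membered ring. N5-C2 drops to a single bond, C4-C9 drops to a single bond, and C6-C4 rises to a double bond. The changed group stands on N5, next to C2, one of the two carbons of the new bond; N5 has the same three neighbours in reactant and product. Each product is a neutral ring of N5, C2, C9, C4 and C6, with the methyl group on C4 and the changed group on N5.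

The barriers are given in electronic energy, in the gas phase; the geometries come from B3LYP-D3(BJ)/def2-SVP for both levels; which barrier is the lower is said only for gaps over 1.0 kcal/mol; the two barriers have the same kind of zero: the reactant at its lowest located minimum.

The benzyl member comes to a barrier of 9.9 kcal/mol at B3LYP-D3(BJ)/def2-SVP, the 4-methoxyphenyl member to one of 8.4 kcal/mol; the 4-methoxyphenyl member's is the lower by 1.5 kcal/mol.

At ωB97M-V/def2-TZVP the calculation gives 9.1 kcal/mol for the benzyl member and 8.4 kcal/mol for the 4-methoxyphenyl member, a gap of 0.7 kcal/mol: too close to call.

With the change of level the benzyl member's barrier moves by -0.8 kcal/mol and the 4-methoxyphenyl member's by 0.0 kcal/mol; with its sign, as the 4-methoxyphenyl member's barrier less the benzyl member's, the gap reads -1.5 kcal/mol and then -0.7 kcal/mol: a move of 0.8 kcal/mol.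

Across 154 counted pairs of 112 reactions in this class, 0.8 kcal/mol is the median size of a barrier's move and 0.4 kcal/mol that of a gap's; eight of ten gaps move by 1.0 kcal/mol or less; taken over the 79 pairs whose gap is called at B3LYP-D3(BJ)/def2-SVP: the same order at ωB97M-V/def2-TZVP in 65, the other order in none, too close to call in 14; the class's count takes in this pair too.

If a further pair of this class is in question, the gap at B3LYP-D3(BJ)/def2-SVP stands for the gap at ωB97M-V/def2-TZVP, give or take 1.0 kcal/mol in eight cases of ten; against a gap's 0.4 kcal/mol, a barrier's own median move is 0.8 kcal/mol: twice as much or more; none of these numbers says how accurate either level is.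

This pair's own move of the gap, 0.8 kcal/mol, lies within the 1.0 kcal/mol that covers eight cases of ten; the 4-methoxyphenyl member has the lower barrier at B3LYP-D3(BJ)/def2-SVP; at ωB97M-V/def2-TZVP the two are too close to call.

How often such an estimate holds was counted on some computed cases of the class; for further cases it may hold less often.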